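`FC(F)(F)O[B:6](OC(F)(F)F)[C@@H:1]1[CH:3]=[CH:8][CH:5]=[CH:2]1`

The boron atom B6 carries two trifluoromethoxy groups and is bonded to C1, the one saturated carbon of a five-membered ring. The ring neighbours of C1 are C2 and C3. C3 is double-bonded to C8, C2 is double-bonded to C5, and a single bond joins C8 to C5. The reaction as drawn is `FC(F)(F)O[B:6](OC(F)(F)F)[C@@H:1]1[CH:3]=[CH:8][CH:5]=[CH:2]1>>FC(F)(F)O[B:6](OC(F)(F)F)[C@H:3]1[CH:1]=[CH:2][CH:5]=[CH:8]1`. In it the new bond B6-C3 forms and B6-C1 breaks. C1-C2 and C8-C5 each rise to a double bond, and C3-C8 and C5-C2 each drop to a single bond.

The step drawn here, read from left to right, is a [1,5]-sigmatropic shift of a boryl group around a cyclopentadiene ring. The molecules on the two sides of this step are the same, though atoms have changed places: the step is degenerate.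

The forecaster reasoned that the empty p orbital on boron would ease the move. The forecaster pictured boron bridging C1 and C3 in a three-centre arrangement. The empty orbital should accept electron density from the ring there. A more Lewis-acidic boron should bridge better, and the barrier should then be lower. Each oxygen should donate lone-pair density into boron and so raise the barrier. The forecaster argued that the trifluoromethyl groups would weaken that donation and leave boron fairly acidic. The forecaster concluded that the barrier should be intermediate: below what a hydrogen or carbon group would need and above what a simple borane would need. The forecaster reasoned that both sides would be one compound with the substituent relocated, and that their energies should match.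

For the energies, what follows is electronic energy at ωB97M-V/def2-TZVP on geometries from B3LYP-D3(BJ)/def2-SVP in the gas phase wherever nothing else is named, with each barrier counted from the reactant at its lowest located minimum. The calculation gives the step a barrier in electronic energy above the reactant at its lowest located minimum at ωB97M-V/def2-TZVP//B3LYP-D3(BJ)/def2-SVP in the gas phase that comes to 10.6 kcal/mol. The blind forecast of 16.0 kcal/mol for the barrier in electronic energy above the reactant at its lowest located minimum at ωB97M-V/def2-TZVP//B3LYP-D3(BJ)/def2-SVP in the gas phase came out 5.4 kcal/mol too high.

The same structures can be taken through other levels. Across them, keeping the structures of the saddle point and of the minima on both sides as B3LYP-D3(BJ)/def2-SVP gave them, the barrier in electronic energy above the reactant at its lowest located minimum in the gas phase is 9.9 kcal/mol at B3LYP-D3(BJ)/def2-SVP, 11.1 kcal/mol at B3LYP/6-31G(d), 10.4 kcal/mol at B3LYP-D3(BJ)/6-31G(d), 11.7 kcal/mol at B3LYP-D3(BJ)/def2-TZVP and 10.6 kcal/mol at ωB97M-V/def2-TZVP. Three of these values can also be read as shifts. For the first of them, set against B3LYP-D3(BJ)/def2-SVP, B3LYP/6-31G(d)//B3LYP-D3(BJ)/def2-SVP raises the barrier, counted from the reactant at its lowest located minimum, by 1.2 kcal/mol, both in electronic energy in the gas phase. For the second, set against B3LYP-D3(BJ)/def2-SVP, B3LYP-D3(BJ)/6-31G(d)//B3LYP-D3(BJ)/def2-SVP moves the barrier, counted from the reactant at its lowest located minimum, by 0.5 kcal/mol, which counts as about the same, both in electronic energy in the gas phase. For the third, set against B3LYP-D3(BJ)/def2-SVP, B3LYP-D3(BJ)/def2-TZVP//B3LYP-D3(BJ)/def2-SVP raises the barrier, counted from the reactant at its lowest located minimum, by 1.8 kcal/mol, both in electronic energy in the gas phase.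

The last variable is the medium, in four continuum settings. For the polar solvent, going from the gas phase to a conductor-like polarizable continuum model of acetonitrile at B3LYP-D3(BJ)/def2-SVP, in electronic energy, moves the barrier, counted from the reactant at its lowest located minimum, by 0.6 kcal/mol, which counts as about the same, and going from the gas phase to the SMD (solvation model based on density) continuum model of acetonitrile at B3LYP-D3(BJ)/def2-SVP, in electronic energy, moves the barrier, counted from the reactant at its lowest located minimum, by 0.5 kcal/mol, which counts as about the same. For the other solvent, going from the gas phase to a conductor-like polarizable continuum model of toluene at B3LYP-D3(BJ)/def2-SVP, in electronic energy, moves the barrier, counted from the reactant at its lowest located minimum, by 0.3 kcal/mol, which counts as about the same, and going from the gas phase to the SMD (solvation model based on density) continuum model of toluene at B3LYP-D3(BJ)/def2-SVP, in electronic energy, moves the barrier, counted from the reactant at its lowest located minimum, by 0.4 kcal/mol, which counts as about the same.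

What remains is where the step leads. The path closes on a reaction energy of 0.0 kcal/mol in electronic energy between the minima at the two ends of the path at ωB97M-V/def2-TZVP//B3LYP-D3(BJ)/def2-SVP in the gas phase. The geometry's own level gives a reaction energy of 0.0 kcal/mol in electronic energy between the minima at the two ends of the path at B3LYP-D3(BJ)/def2-SVP in the gas phase. The two sides taken apart show a reaction energy of 0.0 kcal/mol in electronic energy between the separate, relaxed molecules of the two sides at ωB97M-V/def2-TZVP//B3LYP-D3(BJ)/def2-SVP in the gas phase. The blind forecast of 0.0 kcal/mol for the reaction energy in electronic energy between the separate, relaxed molecules of the two sides at ωB97M-V/def2-TZVP//B3LYP-D3(BJ)/def2-SVP in the gas phase came out exactly right, which counts as a hit.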